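We begin at the axis itself, a bond between aromatic rings that turns while every other bond stays in place. Each shows a turn around the bond that joins two aromatic rings, through the plane. On this board we want the ring atoms that meet during that passage, and the groups they carry. The origin of both geometries and energies is the neural network potential OrbMol v2. We draw the molecules one after another and read the neighbours of each axis.

First comes `O=C(N)c1cc[c:5](-[n:6]2c(CCC(=O)O)c[cH:1][c:8]2-[c:7]2[cH:2]cc(OC)c[c:4]2Cl)c(c1)C`, compound P. Its axis C8-C7 links a pyrrole ring to a benzene ring with a methoxy group, and a propanoic acid chain sits on the pyrrole. Next to the axis of compound P, C4 bears a chlorine, C2 bears a hydrogen, N6 bears an aryl ring and C1 bears a hydrogen. The aryl ring on N6 carries a methyl group and a carboxamide. In the flat form of compound P N6 lines up with C2, and C1 with C4.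

Next we draw `N1(CCN(Cc2[c:15]([n:11](-[c:10]3[cH:9]ccc[c:12]3Cl)[c:16](-[c:17]3ccc(cc3)F)c2)[CH3:13])CC1)C`, compound Q. Here the axis N11-C10 runs from the pyrrole nitrogen to a benzene ring, and a methylpiperazine arm reaches the pyrrole through a methylene link. Next to the axis of compound Q, C16 bears an aryl ring, C15 bears a methyl group, C9 bears a hydrogen and C12 bears a chlorine. The aryl ring on C16 carries a fluorine opposite C17. Going through the plane brings C15 of compound Q past C9 and C16 past C12. A turn about C16-C17 of compound Q comes with the motion.

Last stands `c1[c:25]([cH:22]cc(c1)S(C)(=O)=O)-[n:26]1[c:20](-[c:23]2[cH:21]ncc[c:19]2[CH3:18])[c:24](nc1)Cl`, compound R. Its axis C23-C20 joins a pyridine ring to an imidazole ring. Next to the axis of compound R, C24 bears a chlorine, N26 bears an aryl ring, C19 bears a methyl group and C21 bears a hydrogen. The aryl ring on N26 carries a methylsulfonyl group opposite C25. In the flat form of compound R C19 lines up with N26, and C21 with C24. A turn about N26-C25 of compound R comes with the motion.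

With the neighbours read, we ask: how do the barriers rank across these axes? We now put the energies on the board.

Values are gas-phase electronic energy, measured from the starting minimum. We write down an 8.2 kcal/mol barrier for compound P and a barrier of 21.6 kcal/mol for compound R. Beside them goes a barrier of 31.9 kcal/mol for compound Q. One starting conformer of each molecule was followed. We turn next to the ring planes along each path. At the start the angle between the two ring planes of compound P is about 65°, at the transition state 7°, at the end about 55°. At the transition state the angle between the two ring planes of compound Q comes to 13°; it is about 75° at the start and about 75° at the end. At the start the twist of one ring against the other of compound R is about 60°, at the saddle point 14°, at the end about 60°.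

The nearest contacts at each passage go up next, and each names atoms from the groups we listed. Where N6 of compound P passes C2, the nearest approach is C5···H2 at 2.18 Å. Where C15 of compound Q passes C9, the nearest approach is H13···H9 at 1.91 Å. Where C19 of compound R passes N26, H18···C22 closes to 2.47 Å at the transition state.

Then we compare the ends of each path with their beginnings. The end of compound P lies at 0.1 kcal/mol against the start, which counts as level. End minus start of compound Q is 0.4 kcal/mol, too little to call one the lower. The end minus the start of compound R is 0.0 kcal/mol, too little to call one the lower.

We keep the provenance of these energies in view. The potential was built to copy ωB97M-V in def2-TZVPD. We also mark the extent of our search on the board. A single saddle point was found per molecule, and others may exist. We keep the comparison honest at this point. These are different molecules, so a gap in barrier need not come from the axis alone. Our list now reads as follows. Ranked by rising barrier: compound P, compound R, compound Q.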